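Start with what sits on the reacting atoms in `[Cl:1][C:3][Cl:9].COC(=O)[C:4]#[C:7]C>>COC(=O)[C:4]1=[C:7](C)[C@@:3]1([Cl:1])[Cl:9]`. What does C3 carry? Two chlorine atoms, Cl1 and Cl9, and nothing else: it is the carbon of the carbene `[Cl:1][C:3][Cl:9]`, with two bonds as drawn and no hydrogen. Now turn to the alkyne `COC(=O)[C:4]#[C:7]C`. Its triple bond joins C4 and C7, neither of which carries a hydrogen, and you can see at once that the two ends of that triple bond bear different groups. C7 bears a methyl group. C4 bears a methyl ester group, and the atom next to C4 is therefore a carbonyl carbon, with a doubly bonded oxygen and a methoxy oxygen on it.

As drawn, from left to right, this step is an addition of a singlet carbene to an alkyne (a cyclopropene forms).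

What do you have to draw to get from the left side to the right side? Take the product `COC(=O)[C:4]1=[C:7](C)[C@@:3]1([Cl:1])[Cl:9]` and compare it with the two partners, atom by atom. Two bonds form, C3-C7 and C3-C4, and both of them start from the carbene carbon. C4 and C7 each gain C3 as a neighbour. Now count the ring in the product: it has three atoms, all of them carbon. Which bonds break? None as drawn: every group you met on the left is still in place on the right. The link C4-C7, a triple bond in the alkyne, is a double bond in the product, and that double bond lies inside the ring. And C3? It keeps Cl1 and Cl9, and it now has four bonds, two to chlorine and two to ring carbons. C7 still carries its methyl group, and C4 still carries its ester group. The two new bonds are therefore different ones: C3-C7 goes to the methyl end of the alkyne, and C3-C4 goes to the ester end.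

At B3LYP-D3(BJ)/def2-SVP in the gas phase: electronic energies, counted from the complex of the two partners; a bond's progress is the share made of its change in Wiberg bond order between the path's two ends. 2.6 kcal/mol up to the saddle point, -65.6 kcal/mol from end to end of the path. At the saddle point C3-C7 measures 2.22 Å (bond order 0.24) and C3-C4 measures 2.59 Å (bond order 0.19). There the two forming bonds have come 20% of their way on the mean; in its class, 45 steps computed alike, the median is 26% and eight of ten lie between 18% and 31%: this step lies inside that span. Of these steps the half with a reaction energy of -66.8 kcal/mol or under has its saddle points at a median of 26%, the other half at 24%: in this class the two halves do not part clearly; this step is of the less downhill half. Beside two other classes computed alike, from the most downhill on, each with its median reaction energy and the median of how far the bonds have come at its saddle points: this step's own class, 45 steps: -66.8 kcal/mol, 26%; 195 steps of the kind a rearrangement of an isocyanide to a nitrile: -19.3 kcal/mol, 61%; 284 steps of the kind a four-electron ring opening of a 1-azetine: -6.2 kcal/mol, 46%.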